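Start with what sits around the reacting atoms, and keep this drawing in front of you: `C[C@@H]1[C@@H](C=O)[C@@:7]2(C)[N:5]=[CH:1][C@@H:8]1[N:4]=[N:3]2>>C[C@@H]1[C@@H](C=O)[C:7](C)=[N:5][CH:1]=[CH:8]1.[N:4]#[N:3]`. C7 carries a methyl group, and its neighbour in the saturated carbon bridge carries the formyl group. C8 carries a hydrogen, and its neighbour in that bridge carries the second methyl group. N3 and N4, joined by a double bond, link C7 and C8. A second link between the same two carbons runs through N5 and C1, which are also joined by a double bond.

What has to change? C7-N3 breaks and N4-C8 breaks. C7-N5 rises to a double bond, C8-C1 rises to a double bond, and C1-N5 drops to a single bond. N3 and N4 leave as `N#N`, and the ring that stays behind is `CC1=NC=C[C@H](C)[C@H]1C=O`. The step drawn here, read from left to right, is a retro-Diels-Alder loss of dinitrogen from the bicyclic adduct of an azine and an alkene.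

What would you expect from the drawing alone? The forecaster reasoned that C7-N3 and N4-C8 would stretch at once. Both bridgeheads would have to flatten, and that should cost energy. The forecaster thought the conjugated pi system emerging in the product should ease that cost. For the reaction energy, the forecaster reasoned that the triple bond of dinitrogen would dominate. The two new double bonds in conjugation should add to the driving force.

How high is the climb, then? For the energies of this step, the level is ωB97M-V/def2-TZVP//B3LYP-D3(BJ)/def2-SVP in the gas phase and the energies are given in electronic energy, unless something else is named; a barrier is counted from the reactant at its lowest located minimum. At the saddle point the calculation arrives at an 11.0 kcal/mol barrier in electronic energy above the reactant at its lowest located minimum at ωB97M-V/def2-TZVP//B3LYP-D3(BJ)/def2-SVP in the gas phase. On that height, the blind forecast of 28.0 kcal/mol for the barrier in electronic energy above the reactant at its lowest located minimum at ωB97M-V/def2-TZVP//B3LYP-D3(BJ)/def2-SVP in the gas phase came out 17.0 kcal/mol too high.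

From where do you count? The path has a minimum of its own at the reactant end, and you may start there. The computed path then has an 11.0 kcal/mol barrier in electronic energy above the minimum at the reactant end of the path at ωB97M-V/def2-TZVP//B3LYP-D3(BJ)/def2-SVP in the gas phase.

Now keep the structures and change the method for the energy. On the geometries optimised at B3LYP-D3(BJ)/def2-SVP, the saddle point's and those of the minima on both sides, the barrier in electronic energy above the reactant at its lowest located minimum in the gas phase comes to 7.3 kcal/mol at B3LYP-D3(BJ)/def2-SVP, 6.8 kcal/mol at B3LYP/6-31G(d), 9.9 kcal/mol at PBE0-D3(BJ)/def2-TZVP, 11.0 kcal/mol at ωB97X-D/def2-TZVP and 11.0 kcal/mol at ωB97M-V/def2-TZVP. Take the shifts in turn. Going from B3LYP-D3(BJ)/def2-SVP to B3LYP/6-31G(d)//B3LYP-D3(BJ)/def2-SVP, in electronic energy in the gas phase, moves the barrier, counted from the reactant at its lowest located minimum, by 0.5 kcal/mol, which counts as about the same. Next, going from B3LYP-D3(BJ)/def2-SVP to PBE0-D3(BJ)/def2-TZVP//B3LYP-D3(BJ)/def2-SVP, in electronic energy in the gas phase, raises the barrier, counted from the reactant at its lowest located minimum, by 2.7 kcal/mol. And finally, going from B3LYP-D3(BJ)/def2-SVP to ωB97X-D/def2-TZVP//B3LYP-D3(BJ)/def2-SVP, in electronic energy in the gas phase, raises the barrier, counted from the reactant at its lowest located minimum, by 3.7 kcal/mol.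

Where does the step lead? The path ends with a reaction energy in electronic energy between the minima at the two ends of the path at ωB97M-V/def2-TZVP//B3LYP-D3(BJ)/def2-SVP in the gas phase that comes to -36.0 kcal/mol. The same path carries a reaction energy in electronic energy between the minima at the two ends of the path at B3LYP-D3(BJ)/def2-SVP in the gas phase that comes to -34.1 kcal/mol. The separated products show a reaction energy in electronic energy between the separate, relaxed molecules of the two sides at ωB97M-V/def2-TZVP//B3LYP-D3(BJ)/def2-SVP in the gas phase that comes to -34.4 kcal/mol. The blind forecast of -47.0 kcal/mol for the reaction energy in electronic energy between the separate, relaxed molecules of the two sides at ωB97M-V/def2-TZVP//B3LYP-D3(BJ)/def2-SVP in the gas phase came out 12.6 kcal/mol too low.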